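The reaction as drawn, `C[N:3]=[N+:2]=[N-:5].C[C:1](C)=[CH:9]C=O>>C[N:3]1[N:2]=[N:5][C@H:9](C=O)[C:1]1(C)C`, places a methyl group on N3, two methyl groups on C1, and a formyl group and one hydrogen on C9. The step drawn here, read from left to right, is a 1,3-dipolar cycloaddition of an azide to an alkene. On the left stands methyl azide, `C[N:3]=[N+:2]=[N-:5]`, a chain of three nitrogen atoms in which N2 lies between N3 and N5; N2 carries a formal positive charge and N5 a formal negative charge. Its partner, `C[C:1](C)=[CH:9]C=O`, is an unsaturated aldehyde whose carbon-carbon double bond joins C1 to C9. On the right stands one neutral molecule, `C[N:3]1[N:2]=[N:5][C@H:9](C=O)[C:1]1(C)C`, with a five-membered ring made of N3, N2, N5, C9 and C1. Two bonds are new on this side: N3-C1 forms between the azide's methyl-bearing nitrogen and the alkene carbon with two methyl groups, and N5-C9 forms between the azide's end nitrogen and the alkene carbon with the formyl group. N3-N2 drops to a single bond, and C1-C9 drops to a single bond. Every atom keeps its earlier neighbours, and the formal charges of N2 and N5 are gone from the product. C9 is a stereocentre of the product, drawn as one configuration. Each reaction energy is taken between the separate, relaxed molecules of the two sides; all energies are electronic energies in the gas phase; the geometries come from B3LYP-D3(BJ)/def2-SVP and stay the same at both levels. This step's reaction energy reads -22.7 kcal/mol at B3LYP-D3(BJ)/def2-SVP and -28.4 kcal/mol at ωB97M-V/def2-TZVP, a shift of -5.7 kcal/mol. For this class (636 counted steps), the median shift is -2.8 kcal/mol, with eight of ten between -3.9 kcal/mol and -1.6 kcal/mol; among those counted, this step lies under that span. With a further step of this class in hand, the estimate of the reaction energy at ωB97M-V/def2-TZVP is the value at B3LYP-D3(BJ)/def2-SVP less 2.8 kcal/mol, usually to within 1.2 kcal/mol, that span's farthest reach from its median; it is the shift's spread that the margin measures: how near either level comes to the true value is another matter. For this step the rule yields -22.7 kcal/mol less 2.8 kcal/mol, that is -25.5 kcal/mol; the value computed at ωB97M-V/def2-TZVP is -28.4 kcal/mol; 2.9 kcal/mol apart, outside the margin.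

How often such an estimate holds was counted on some computed cases of the class; for further cases it may hold less often.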